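Notes to self on a pair of cycloadditions with propene. The methoxymethyl case, labelled: `COCc1cccc([C:1]#[N+:6][S-:7])c1.C[CH:3]=[CH2:5]>>COCc1cccc([C:1]2=[N:6][S:7][CH2:5][C@H:3]2C)c1`. The acetoxy case: `CC(=O)Oc1cccc([C:1]#[N+:6][S-:7])c1.C[CH:3]=[CH2:5]>>CC(=O)Oc1cccc([C:1]2=[N:6][S:7][CH2:5][C@@H:3]2C)c1`.

Start with the drawing. C1 carries an aryl ring, C3 carries a methyl group, C5 is a methylene end, and N6 and S7 carry no substituent. C1-C3 and S7-C5 form, C3-C5 drops to a single bond, and C1-N6 drops to a double bond. The one change sits on that aryl ring, meta to the ring carbon bonded to C1. In one member the ring bears a methoxymethyl group, attached through its carbon. In the other it bears an acetoxy group, attached through its ester oxygen. Either way the group stands on no reacting atom and next to none.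

The forecaster reasoned that a meta group would act on C1 mainly through induction. It reasoned that the acetoxy group would pull electrons from the ring and lower the dipole's empty orbital. The forecaster thought that propene's filled orbital would then overlap better with that empty orbital. The methoxymethyl group should behave close to a plain alkyl group and leave the dipole almost unchanged. The forecaster concluded that the acetoxy member would have the lower barrier. The forecaster guessed a figure for the gap as well.

Unless something else is named, an energy here is an electronic energy at ωB97M-V/def2-TZVP on geometries from B3LYP-D3(BJ)/def2-SVP in the gas phase, and a barrier is counted from the separated molecules. On the direction of the effect, the blind forecast that the acetoxy member would have the lower barrier holds: the barrier in electronic energy above the separated molecules at ωB97M-V/def2-TZVP//B3LYP-D3(BJ)/def2-SVP in the gas phase for the acetoxy member, 8.8 kcal/mol, is lower than that for the methoxymethyl member, 10.2 kcal/mol. The blind forecast of 1.2 kcal/mol for the gap by which the acetoxy member would lie below the other, both barriers taken in electronic energy above the separated molecules at ωB97M-V/def2-TZVP//B3LYP-D3(BJ)/def2-SVP in the gas phase, came out 0.2 kcal/mol too small, which counts as a hit. Counted straight from one member to the other, the barrier in electronic energy above the separated molecules at ωB97M-V/def2-TZVP//B3LYP-D3(BJ)/def2-SVP in the gas phase of the acetoxy member lies 1.4 kcal/mol below that of the methoxymethyl member.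

Now the transition states. The changed group hangs on the ring at C1. The bond to ask about next is C1-C3, then S7-C5 at the sulfur end, and then the charges on the four atoms that gain new bonds. The bond orders are of Wiberg's kind, in the IAO basis and the charges are IAO charges, at B3LYP-D3(BJ)/def2-SVP. Setting the two saddle points side by side, the two members are about the same in the C1-C3 distance, the S7-C5 distance, the charge on C1, the charge on S7, the charge on C3 and the charge on C5, all at the transition state. As for the position along the path, the transition state is early in both members.

At the end of the step, the reaction energy in electronic energy between the separate, relaxed molecules of the two sides at ωB97M-V/def2-TZVP//B3LYP-D3(BJ)/def2-SVP in the gas phase for the acetoxy member, -53.9 kcal/mol, is lower than that for the methoxymethyl member, -52.1 kcal/mol. The method behind the geometries has its own pair of barriers, and there the barrier in electronic energy above the separated molecules at B3LYP-D3(BJ)/def2-SVP in the gas phase for the methoxymethyl member, 5.8 kcal/mol, and that for the acetoxy member, 5.4 kcal/mol, are about the same.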